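`C[CH:6]=[C:1]=O.C[CH:4]=[C:7]=O`

A methyl group sits on C6 of one reactant and on C4 of the other; the neighbouring carbon in each, C1 and C7 respectively, bears a doubly bonded oxygen atom: `C[CH:6]=[C:1]=O.C[CH:4]=[C:7]=O>>C[C@H:6]1[C:1](=O)[C@H:4](C)[C:7]1=O`. The step drawn here, read from left to right, is a [2+2] cycloaddition of two ketenes to a cyclobutane-1,3-dione. The two reactants are the same compound, told apart by their labels alone. The product is one molecule with a ring of four carbon atoms. Two bonds form, each between the two reactants: C6-C7 is a new bond from a methyl-bearing carbon to the oxygen-bearing carbon of the other reactant, and C1-C4 is a new bond from an oxygen-bearing carbon to the methyl-bearing carbon of the other reactant. Within the reactants, C6-C1 drops to a single bond, and C4-C7 drops to a single bond. C1 and C7 end up as the two ring carbonyl carbons, and C6 and C4 as the two ring carbons that carry the methyl groups. C6 and C4 are stereocentres in the drawn product, each with its configuration specified. The class is one in which two molecules become one; the two reaction energies told here are taken between the separate, relaxed molecules of the two sides, as the product side's energy less the reactant side's; the level is B3LYP-D3(BJ)/def2-SVP in the gas phase, for geometries and harmonic frequencies too; free energies are for ideal gases at 298.15 K, each species at 1 atm. The electronic reaction energy of this step, -29.5 kcal/mol, becomes -13.0 kcal/mol in free energy: the correction amounts to +16.5 kcal/mol. The entropy term alone comes to +13.8 kcal/mol: the product is one molecule where two moved and turned freely, and that motion is now vibration; the remaining +2.7 kcal/mol of the correction comes from zero-point energy and thermal enthalpy. Leaving the class aside and counting all 22,021 computed steps in which two molecules become one, none larger than 28 non-hydrogen atoms, the correction has a median of +18.1 kcal/mol, and four in five lie between +16.1 kcal/mol and +19.7 kcal/mol; so a step of no known class is estimated by its electronic reaction energy plus 18.1 kcal/mol, with 2.0 kcal/mol as the margin. That count is mostly of cycloadditions, though, and a whole class of any kind can lie outside its margin, often at about 15 kcal/mol. For the 52 steps counted in this class alone the correction has a median of +16.6 kcal/mol and spans +15.8 kcal/mol to +17.3 kcal/mol in four cases of five; this step lies inside that range. For a further step of the class: add 16.6 kcal/mol to its electronic reaction energy to obtain the one in free energy; margin 0.8 kcal/mol, that range's farthest reach from its median; a margin here is on the correction alone, not on the reaction energy's own accuracy. Worked on this step, the rule by the count of molecules gives -11.4 kcal/mol; computed: -13.0 kcal/mol; 1.6 kcal/mol apart, inside the count's margin of 2.0 kcal/mol. Worked with the class's median, -29.5 kcal/mol plus 16.6 kcal/mol comes to -12.9 kcal/mol, 0.1 kcal/mol from the computed -13.0 kcal/mol, inside the class's margin of 0.8 kcal/mol; of the two the class's rule lands nearer.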